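`Cc1ccc([N:4]=[N+:9]=[N-:5])cc1.O=C1OC(=O)[CH:2]=[CH:7]1`

Five atoms make up the ring in which the bonds change at the saddle point: N4, N9, N5, C2 and C7, from the step `Cc1ccc([N:4]=[N+:9]=[N-:5])cc1.O=C1OC(=O)[CH:2]=[CH:7]1>>Cc1ccc([N:4]2[N:9]=[N:5][C@H:2]3C(=O)OC(=O)[C@@H:7]23)cc1`. As drawn, from left to right, this step is a 1,3-dipolar cycloaddition of an azide to an alkene.

Reading the drawing first. In `Cc1ccc([N:4]=[N+:9]=[N-:5])cc1` the chain N4, N9, N5 hangs from the aromatic ring through N4, with the methyl group opposite it on that ring, and the formal charges sit on N9 (plus) and N5 (minus). In `O=C1[CH:7]=[CH:2]C(=O)O1` the double bond C7-C2 lies in a ring between two carbonyl groups, and the ring oxygen joins the two carbonyl carbons. Two new bonds close: N4-C7 forms and N5-C2 forms. C7-C2 drops to a single bond, and N4-N9 drops to a single bond as well. In `Cc1ccc([N:4]2[N:9]=[N:5][C@H:2]3C(=O)OC(=O)[C@H:7]32)cc1` N4 still carries the aromatic ring, N9 and N5 share a double bond, and both carbonyl groups are still there.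

Now the energies. How high is the barrier for this step, and how much energy separates the two sides? And how far does each number differ from one level to the next on the same structures?

The saddle point and the minima on both sides were optimised at B3LYP-D3(BJ)/def2-SVP, and every other level here is a single point on those geometries. Energies are given in electronic energy at B3LYP-D3(BJ)/def2-SVP in the gas phase and a barrier is counted from the separated molecules, unless something else is named. This step has a barrier of 9.8 kcal/mol in electronic energy above the separated molecules at B3LYP-D3(BJ)/def2-SVP in the gas phase. For the whole step the calculation finds a -22.3 kcal/mol reaction energy in electronic energy between the separate, relaxed molecules of the two sides at B3LYP-D3(BJ)/def2-SVP in the gas phase.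

Basis set next. The first single point keeps the method of the geometry and changes the basis set. On the same structures it brings a barrier of 14.1 kcal/mol in electronic energy above the separated molecules at B3LYP-D3(BJ)/def2-TZVP//B3LYP-D3(BJ)/def2-SVP in the gas phase. That single point also has a -15.2 kcal/mol reaction energy in electronic energy between the separate, relaxed molecules of the two sides at B3LYP-D3(BJ)/def2-TZVP//B3LYP-D3(BJ)/def2-SVP in the gas phase. How far does this sit from the geometry's own level? With B3LYP-D3(BJ)/def2-SVP as the reference, B3LYP-D3(BJ)/def2-TZVP//B3LYP-D3(BJ)/def2-SVP gives a barrier, counted from the separated molecules, that is 4.3 kcal/mol higher, in electronic energy in the gas phase.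

Now a different functional on a different basis set: the last single point is at M06-2X/6-311+G(d,p). Its barrier comes out as a barrier of 14.4 kcal/mol in electronic energy above the separated molecules at M06-2X/6-311+G(d,p)//B3LYP-D3(BJ)/def2-SVP in the gas phase. For the whole step it has a -24.5 kcal/mol reaction energy in electronic energy between the separate, relaxed molecules of the two sides at M06-2X/6-311+G(d,p)//B3LYP-D3(BJ)/def2-SVP in the gas phase. And the distance from the geometry's own level? With B3LYP-D3(BJ)/def2-SVP as the reference, M06-2X/6-311+G(d,p)//B3LYP-D3(BJ)/def2-SVP gives a barrier, counted from the separated molecules, that is 4.6 kcal/mol higher, in electronic energy in the gas phase.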